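The forecaster thought first of the alkyne as unactivated, with plain alkyl groups at both ends. The step as drawn is `C[c:6]1[n:9][n:8][cH:10][n:1][n:7]1.CC[C:3]#[C:2]C>>CC[C:3]1=[C:2](C)[C@@:6]2(C)[N:9]=[N:8][C@@H:10]1[N:1]=[N:7]2`. As drawn, from left to right, this step is a Diels-Alder reaction of an azine with an alkyne. Partner A is `C[c:6]1[n:9][n:8][cH:10][n:1][n:7]1`, which bears N1, C6, N7, N8, N9 and C10, and partner B is `C[C:2]#[C:3]CC`, which bears C2 and C3.

The ring of partner A has six atoms, four of them nitrogen. C6 carries a methyl group and C10 a hydrogen. In partner B, C2 carries a methyl group and C3 an ethyl group. C6-C2 and C10-C3 are the two bonds that form. The triple bond between C2 and C3 is a double bond in the product. As drawn, N9-N8 and N7-N1 each rise to a double bond, while C6-N7, C6-N9, N1-C10 and N8-C10 each drop to a single bond.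

The forecaster reasoned that the two alkyl groups would be electronically nearly equal, so the ring would decide the difference between the two new bonds. C10 should be the more exposed and more electron-poor end, with only a hydrogen on it. The methyl group on C6 should donate a little electron density and take up room. The forecaster expected a shorter C10-C3 at the transition state and a longer C6-C2, at the more substituted ring carbon. Alkynes were expected to bond more reluctantly than alkenes in such additions, and the forecaster guessed the height of the barrier above the complex from that. The forecaster reasoned that a strongly exergonic addition with long bonds at the transition state should have an early transition state.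

Here the level is ωB97M-V/def2-TZVP//B3LYP-D3(BJ)/def2-SVP in the gas phase, energies are told in free energy (low modes after Grimme, 1 atm) and a barrier is measured from the complex of the two partners, save where something else is named. The orbitals of the two molecules are a good place to start, with the HOMO of partner A at -6.5 eV at B3LYP-D3(BJ)/def2-SVP and the LUMO of partner A at -3.0 eV at B3LYP-D3(BJ)/def2-SVP. Beside them stand the HOMO of partner B at -6.7 eV at B3LYP-D3(BJ)/def2-SVP and the LUMO of partner B at 1.2 eV at B3LYP-D3(BJ)/def2-SVP. Across the two partners, the gap from the HOMO of partner A to the LUMO of partner B at B3LYP-D3(BJ)/def2-SVP, 7.7 eV, is larger than the gap from the HOMO of partner B to the LUMO of partner A at B3LYP-D3(BJ)/def2-SVP, 3.7 eV.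

Each molecule pays for reaching its shape at the transition state, and the electronic distortion energy of partner B at B3LYP-D3(BJ)/def2-SVP in the gas phase, 14.7 kcal/mol, is smaller than that of partner A, 18.5 kcal/mol. Against that stands an electronic interaction energy of -18.4 kcal/mol between the two distorted partners at the transition state at B3LYP-D3(BJ)/def2-SVP in the gas phase. The step as a whole has a reaction energy that comes to -22.0 kcal/mol in free energy (low modes after Grimme, 1 atm) between the minima at the two ends of the path at ωB97M-V/def2-TZVP//B3LYP-D3(BJ)/def2-SVP in the gas phase.

Between the two ends lies the climb, which comes out as a 28.6 kcal/mol barrier in free energy (low modes after Grimme, 1 atm) above the complex of the two partners at ωB97M-V/def2-TZVP//B3LYP-D3(BJ)/def2-SVP in the gas phase. The blind forecast of 26.0 kcal/mol for the barrier in free energy (low modes after Grimme, 1 atm) above the complex of the two partners at ωB97M-V/def2-TZVP//B3LYP-D3(BJ)/def2-SVP in the gas phase came out 2.6 kcal/mol too low.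

The saddle point itself carries a single imaginary frequency of 417i cm-1, and the path runs in one stage. At the ring carbon with the methyl group, the optimised structure has C6-C2 measuring 2.32 Å at the transition state. The forecast of 2.38 Å for C6-C2 came out 0.06 Å too long, which counts as a hit. At the ring carbon with the hydrogen, the same structure has C10-C3 measuring 2.11 Å. The forecast of 2.18 Å for C10-C3 came out 0.07 Å too long, which counts as a hit. For scale, the product end of the path has C6-C2 measuring 1.52 Å at the product end of the path and C10-C3 measuring 1.51 Å.

Lengths are one measure of a bond, and electrons give another. The bond orders are of Wiberg's kind, in the IAO basis and the charges are IAO charges, at B3LYP-D3(BJ)/def2-SVP. Charge passes between the molecules on the way up: partner B has given up 0.12 e of charge at the transition state, and partner A has taken up 0.12 e of charge at the transition state.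

The two new bonds appear in the computed structure as a C6-C2 bond order of 0.27 at the transition state and a C10-C3 bond order of 0.34. The old alkyne carbons show a C2-C3 bond order of 2.41. In the ring, the nitrogen pairs show an N7-N1 bond order of 1.59 and an N9-N8 bond order of 1.59. The ring bonds on C6 include a C6-N7 bond order of 1.25 and a C6-N9 bond order of 1.25.

Bond by bond, C6-C2 has covered 27% of the way to its product bond order, and C10-C3 has covered 34% of the way to its product bond order. How far along the path does this saddle point stand? On average the two forming bonds stand at 31% of their change in bond order. The blind forecast that the transition state would be early holds: the transition state is early.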